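How high is the barrier when a ruthenium hydride unloads its two hydrogens onto this aldehyde? Here is the step, as drawn: `COc1cc([CH:6]=[O:3])cc2cc(C3=CN4CCC3CC4)oc12.[RuH:4]<-1<-2<-3<-4<-56(<-[cH]7[cH]1[cH]5[cH]4[cH]2[cH]73)<-[NH2:5]CC[N]6S(=O)(=O)C>>COc1cc([CH2:6][OH:3])cc2cc(C3=CN4CCC3CC4)oc12.[Ru:4]<-1<-2<-3<-4<-56([NH:5]CC[N]6S(=O)(=O)C)<-[cH]6[cH]1[cH]5[cH]2[cH]4[cH]36`. As drawn, the step is a transfer of two hydrogens, one from ruthenium and one from nitrogen, to a carbonyl group. The aldehyde carbon C6 sits on the benzene half of a benzofuran that also carries a methoxy group, and the furan half bears an unsaturated quinuclidine. Both energies and geometries were taken from OrbMol v2, a neural network potential. In the starting complex Ru4 carries benzene and a mesylated ethylenediamine. The metal also carries the hydride H4, and N5 of the diamine, bonded to Ru4, carries H5. As the drawing has it, C6-H4 and O3-H5 form, and Ru4-H4 and N5-H5 break.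

The forecaster had the drawing, the kind of step, the method and a note on the starting form, and no number. The forecaster reasoned that the hydride on ruthenium and the hydrogen on the neighbouring amine formed a polarised pair, and it expected one concerted outer-sphere step, with H4 going to C6 as a hydride and H5 going to O3 as a proton. It judged that the start was a hydrogen-bonded complex, already organised for transfer, with a weak attraction between the aromatic ring on C6 and the benzene ligand. It weighed the unhindered aldehyde carbon, which favoured attack, against the methoxy group and the oxygen-containing fused ring, which it thought fed electrons into the carbonyl and made C6 somewhat less electrophilic, though it was mistaken about the methoxy group, which is meta to the aldehyde and so not conjugated with it. It reasoned that the mesyl group left the metal less hydridic but made the amine hydrogen more acidic and steadied the developing amido fragment. With the partners pre-organised, it expected a small barrier. It pictured the hydride leading the proton at a fairly early to mid-way saddle point, with Ru4-H4 only modestly stretched, C6-H4 still long and O3-H5 forming late, helped by a strengthening hydrogen bond. On the energy balance, it judged that the new carbon-hydrogen and oxygen-hydrogen bonds nearly paid for the lost carbonyl pi bond and metal hydride, that lost conjugation added a small penalty, and that the amido fragment, perhaps still hydrogen-bonded to the alcohol, kept the step only slightly uphill.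

Now the calculation. OrbMol v2 aims to copy ωB97M-V/def2-TZVPD, and a small network taught at that level on like steps corrected its electronic energies. At the start and at the end the two molecules form a single complex. Barriers count from the starting form, in gas-phase electronic energy. This step carries an activation barrier of 15.9 kcal/mol. The start is one located arrangement of the partners, in one conformer, which need not be the lowest. For the barrier the guess stood at 7.0 kcal/mol, 8.9 kcal/mol too low. The alcohol complex faces a return barrier of 13.7 kcal/mol. The end lies 2.2 kcal/mol above the start. On end minus start the forecaster offered 2.0 kcal/mol, which is 0.2 kcal/mol too low. The electronic energies hold no zero-point energy, and a hydrogen moves in this step.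

Turn next to the geometry. The hydride still bridges metal and carbon at the saddle point, nearer to carbon, while the proton is on the move. At the transition state C6-H4 stands at 1.20 Å, and at the transition state Ru4-H4 reads 1.92 Å. For C6-H4 in the transition structure the forecast was 1.57 Å, 0.37 Å too long, and on Ru4-H4 at the transition state the forecaster named 1.72 Å, which is 0.20 Å too short. On the proton's side, O3-H5 is 1.29 Å at the transition state, and at the saddle point N5-H5 comes to 1.20 Å. At the saddle point the angle Ru4-H4-C6 comes to 146°, and at the transition state the angle N5-H5-O3 comes to 167°. At the saddle point O3-C6 comes to 1.33 Å, and at the saddle point Ru4-N5 reads 2.08 Å. The aromatic ring on C6 faces the ring ligand of Ru4, and the opposite arrangement was not computed. No bond lengths are given for the start and the end, as too few were checked. The path runs through to the alcohol, and it is less sure that no ion pair, with the hydride alone moved, lies on the way behind a saddle point of its own.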